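`C/[CH:3]=[N+:5]1\CCC(=O)[N-:7]1.C[N:8]=[CH2:9]`

C3-N8 and N7-C9 are the two bonds to be made in `C/[CH:3]=[N+:5]1\CCC(=O)[N-:7]1.C[N:8]=[CH2:9]>>C[C@H:3]1[N:5]2CCC(=O)[N:7]2[CH2:9][N:8]1C`. Nothing has to be broken outright: C3-N5 and N8-C9 each drop to a single bond in the same step.

On the left of that equation stand the dipole `C/[CH:3]=[N+:5]1\CCC(=O)[N-:7]1` and the partner imine `[CH2:9]=[N:8]C`. The dipole is a five-membered ring holding two neighbouring nitrogens, a carbonyl group and two methylene groups. It is drawn with a positive charge on N5 and a negative charge on N7, and C3 hangs off N5 by a double bond, outside the ring. The imine brings N8, which carries a methyl group, and C9, a bare methylene end. Read the labels across and the connections are plain: C3 bonds to N8, and N7 bonds to C9. The product, `C[C@@H]1N(C)CN2C(=O)CCN12`, is drawn as two five-membered rings sharing a nitrogen-nitrogen bond.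

Four dipoles are on the bench here, and each meets the same imine. The methyl member uses the dipole above. The methoxymethyl member uses `COC/[CH:3]=[N+:5]1\CCC(=O)[N-:7]1`, the isopropyl member `CC(C)/[CH:3]=[N+:5]1\CCC(=O)[N-:7]1` and the propyl member `CCC/[CH:3]=[N+:5]1\CCC(=O)[N-:7]1`. The one thing that changes is the group on C3, and C3 is itself one of the atoms taking a new bond. The ring of the dipole and the whole imine stay as drawn.

Sorting the groups by eye gives two kinds. Methyl, propyl and isopropyl are plain hydrocarbon groups, while methoxymethyl carries an oxygen two bonds away from C3. Among the hydrocarbon groups, propyl is a straight chain and isopropyl branches at the carbon attached to C3. Methoxymethyl and propyl both put a methylene group on C3.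

Two things are open for a chemist planning this reaction. How high is the barrier for each member? And what else changes from member to member alongside it?

For the energies, the level is ωB97M-V/def2-TZVP//B3LYP-D3(BJ)/def2-SVP in the gas phase, the energies are given in electronic energy and a barrier is counted from the separated molecules, unless something else is named. So how high is the climb? In rising order of the barrier in electronic energy above the separated molecules at ωB97M-V/def2-TZVP//B3LYP-D3(BJ)/def2-SVP in the gas phase: the isopropyl member, 4.1 kcal/mol, and the methyl member, 4.8 kcal/mol, and the propyl member, 4.9 kcal/mol, about the same; the methoxymethyl member, 6.6 kcal/mol. Across the four members the calculation finds a range of 2.5 kcal/mol between the lowest and the highest value of the barrier in electronic energy above the separated molecules at ωB97M-V/def2-TZVP//B3LYP-D3(BJ)/def2-SVP in the gas phase in the series. Beside that figure stands a range of 3.1 kcal/mol between the lowest and the highest value of the barrier in electronic energy above the separated molecules at B3LYP-D3(BJ)/def2-SVP in the gas phase in the series.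

Now the energy of the whole reaction, from start to finish. Start with a reaction energy of -35.7 kcal/mol in electronic energy between the separate, relaxed molecules of the two sides at ωB97M-V/def2-TZVP//B3LYP-D3(BJ)/def2-SVP in the gas phase for the methyl member. Next comes a reaction energy of -37.0 kcal/mol in electronic energy between the separate, relaxed molecules of the two sides at ωB97M-V/def2-TZVP//B3LYP-D3(BJ)/def2-SVP in the gas phase for the methoxymethyl member. The branched group on C3 comes with a reaction energy of -37.8 kcal/mol in electronic energy between the separate, relaxed molecules of the two sides at ωB97M-V/def2-TZVP//B3LYP-D3(BJ)/def2-SVP in the gas phase for the isopropyl member. The straight chain on C3 comes with a reaction energy of -36.5 kcal/mol in electronic energy between the separate, relaxed molecules of the two sides at ωB97M-V/def2-TZVP//B3LYP-D3(BJ)/def2-SVP in the gas phase for the propyl member.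

What do the reacting atoms look like at the saddle point? Take the distances across the two new bonds. C3-N8 at the transition state of the methyl member, 1.97 Å, is shorter than N7-C9, 2.17 Å. With the oxygen in the group, the optimised structure has 1.96 Å for C3-N8 and 2.16 Å for N7-C9 at the transition state of the methoxymethyl member. The branched group gives 1.98 Å for C3-N8 and 2.16 Å for N7-C9 at the transition state of the isopropyl member. The straight chain gives 1.97 Å for C3-N8 and 2.17 Å for N7-C9 at the transition state of the propyl member.

Distances are one measure, and bond orders are another. Here bond orders are Wiberg bond orders in the IAO basis, at B3LYP-D3(BJ)/def2-SVP. How far have the new bonds come at the saddle point? The transition state is early in all four members. Looking at each bond in the methyl member, C3-N8 stands at 43% of its change in bond order at the transition state of the methyl member, and N7-C9 stands at 32% of its change in bond order. Here is the average for each member in turn. On average the two forming bonds stand at 37% of their change in bond order, and on average the two forming bonds stand at 39% of their change in bond order at the transition state of the methoxymethyl member. On average the two forming bonds stand at 38% of their change in bond order at the transition state of the isopropyl member, and on average the two forming bonds stand at 38% of their change in bond order at the transition state of the propyl member.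

One last question: how evenly do the two new bonds share the work? The first pair of members has a synchronicity of 0.85 at the transition state of the methyl member and a synchronicity of 0.86 at the transition state of the methoxymethyl member. The remaining pair has a synchronicity of 0.87 at the transition state of the isopropyl member and a synchronicity of 0.85 at the transition state of the propyl member.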